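Bonds to make and break, as labelled in `FC(F)[C:1]1=[CH:8][CH2:3]C[CH2:6]1>>FC(F)[C:1]1=[CH:6]C[CH:3]=[CH:8]1.[H][H]`: H3-H6 forms, H3-C3 and C6-H6 break. As drawn, from left to right, this step is a loss of dihydrogen from a five-membered ring (a 1,4-elimination across the ring).

Get the reactant straight. It is a five-membered carbon ring with one double bond, between C8 and C1. Going round from C1, the ring runs C8, C3, an unlabelled methylene carbon, C6, and back to C1. C1 carries the difluoromethyl group, a carbon with two fluorines and one hydrogen, and C1 has no hydrogen of its own. C8 has one hydrogen. C3 and C6 are methylene carbons with two hydrogens each, and both of them are ring neighbours of the unlabelled methylene carbon. Note that this carbon stands between the two atoms that give up hydrogen, and it keeps both of its own hydrogens. Count for checking: eight hydrogens on the reactant, six on the ring product.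

Now the ring bonds. C3-C8 rises to a double bond. C1-C6 rises to a double bond. C8-C1 drops to a single bond. All of this belongs to the same step. Watch C1 and C8: each is a double-bond carbon on both sides of the arrow, with a different partner on the right. The two ring bonds to the unlabelled methylene carbon are single on both sides, and the ring stays five-membered. The difluoromethyl group stays on C1, with its carbon-fluorine bonds untouched.

The ring product has two double bonds, one from C3 to C8 and one from C1 to C6, and C3 and C6 now bear one hydrogen each. The second product is dihydrogen, H3 bonded to H6.

Counted from the reactant at its lowest located minimum; in this class one molecule passes through the saddle point; all at B3LYP-D3(BJ)/def2-SVP, geometries and harmonic frequencies too, as an ideal gas at 298.15 K and 1 atm. Added here are the changes in zero-point energy and thermal enthalpy and the entropy term, which is minus the temperature times the change in entropy. 62.4 kcal/mol in electronic energy, 57.3 kcal/mol in free energy: a correction of -5.1 kcal/mol. In the 159 reactions counted for this class the median correction is -4.1 kcal/mol, four in five from -4.8 kcal/mol to -3.7 kcal/mol; here it lies under that range. For a further reaction of the class: its electronic barrier less 4.1 kcal/mol, margin 0.7 kcal/mol: enough in at least four of five counted reactions. Here: 58.3 kcal/mol with the median correction, 57.3 kcal/mol by the calculation: 1.0 kcal/mol apart, outside the margin.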